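What has to be made and what has to be broken in `c1cc([C:8]([CH:2]=[C:5]=[O:1])=[O:7])co1.CO[C:4]#[CH:6]>>CO[c:4]1[o:7][c:8](-c2ccoc2)[cH:2][c:5](=[O:1])[cH:6]1`?

The step drawn here, read from left to right, is a [4+2] cycloaddition of an alpha-oxoketene with an alkyne to a 4H-pyran-4-one.

Two bonds form, O7-C4 and C5-C6, and none breaks outright. Take the molecules one at a time. The alpha-oxoketene `[O:1]=[C:5]=[CH:2][C:8](=[O:7])c1ccoc1` has its ketone oxygen O7 on C8, a single bond from C8 to C2, and a double bond from C2 to the ketene carbon C5, which holds O1 by a further double bond. The alkyne `[CH:6]#[C:4]OC` is methoxyacetylene, with C4 and C6 as the two ends of its triple bond. On the other side stands the product `CO[c:4]1[cH:6][c:5](=[O:1])[cH:2][c:8](-c2ccoc2)[o:7]1`, a single molecule with a six-membered ring. Its ring runs from O7 to C4, on to C6, C5, C2 and C8, and back to O7. The new bond O7-C4 joins the ketone oxygen to the alkyne carbon that bears the methoxy group, and the new bond C5-C6 joins the ketene carbon to the alkyne carbon that bears a hydrogen. O7-C8 drops to a single bond, C8-C2 rises to a double bond, and C2-C5 drops to a single bond. The triple bond C4-C6 drops to a double bond. C8 bears the furan ring, and C2 carries one hydrogen.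

The geometries come from B3LYP-D3(BJ)/def2-SVP and stay the same at both levels; each reaction energy is taken between the separate, relaxed molecules of the two sides; the energies are electronic, in the gas phase. This step's reaction energy reads -76.3 kcal/mol at B3LYP-D3(BJ)/def2-SVP and -68.9 kcal/mol at B3LYP-D3(BJ)/def2-TZVP; the shift is +7.4 kcal/mol. In this class, with 277 steps counted, shifts run from +7.0 kcal/mol to +8.8 kcal/mol in eight cases of ten, with a median of +7.7 kcal/mol; among those counted, this step lies inside that span. With a further step of this class in hand, add 7.7 kcal/mol to the value at B3LYP-D3(BJ)/def2-SVP, and the result estimates its reaction energy at B3LYP-D3(BJ)/def2-TZVP, usually to within 1.1 kcal/mol, that span's farthest reach from its median; such a margin covers the move from one level to the other and says nothing of the error left at the second. On this step: -76.3 kcal/mol plus 7.7 kcal/mol gives -68.6 kcal/mol, against -68.9 kcal/mol at B3LYP-D3(BJ)/def2-TZVP, 0.3 kcal/mol away, inside the margin.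

How often such an estimate holds was counted on some computed cases of the class; for further cases it may hold less often.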